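As drawn, the step is `C[C-:9]([CH:3]=[CH2:1])[N+:2]#[C:4]c1cccc(C#N)c1>>C[C:9]1=[CH:3][CH2:1][C:4](c2cccc(C#N)c2)=[N:2]1`. Begin with the groups on the reacting atoms. In the reactant, C9 bears the formal negative charge, a methyl group and a vinyl group made up of C3 and C1. The neighbouring N2 bears the formal positive charge and is triply bonded to C4, and C4 carries a phenyl ring with a cyano group in the meta position. C1 is an unsubstituted methylene end, and C3 carries one hydrogen. The chain C1, C3, C9, N2, C4 thus has five atoms, with C1 and C4 at its two ends. Joining those ends gives the five-membered ring of the product, which keeps the methyl group on C9 and the aryl group on C4.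

One bond forms, C4-C1. C3-C1 drops to a single bond and C9-C3 rises to a double bond. The nitrogen-carbon triple bond is drawn as a double bond in the product, and the product is drawn with no formal charges. The step drawn here, read from left to right, is a 1,5-electrocyclisation of a C-vinyl nitrile ylide.

The saddle point and the minima on both sides were optimised at B3LYP-D3(BJ)/def2-SVP in gas phase, and every other level in this discussion is a single point on those geometries. The level is B3LYP-D3(BJ)/def2-SVP in the gas phase, the energies are given in electronic energy and a barrier is counted from the reactant at its lowest located minimum, unless something else is named. How high is the saddle point of this step above the reactant? What does a change of level do to that height, and what does it do to the energy of the whole step? The discussion concerns this one saddle point at four levels.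

Dispersion comes in as a term of its own. At B3LYP-D3(BJ)/def2-SVP, in electronic energy, the D3(BJ) dispersion term lowers the barrier, counted from the reactant at its lowest located minimum, by 1.4 kcal/mol. Two further shifts remain. First, in electronic energy in the gas phase, the change from B3LYP-D3(BJ)/def2-SVP to M06-2X/def2-TZVP//B3LYP-D3(BJ)/def2-SVP moves the barrier, counted from the reactant at its lowest located minimum, by 0.9 kcal/mol: the two values count as about the same. Second, in electronic energy in the gas phase, the change from B3LYP-D3(BJ)/def2-SVP to PBE0-D3(BJ)/def2-TZVP//B3LYP-D3(BJ)/def2-SVP lowers the barrier, counted from the reactant at its lowest located minimum, by 1.5 kcal/mol.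

How high is the saddle point itself at each of these levels? The barrier in electronic energy above the reactant at its lowest located minimum in the gas phase, always with the saddle point and the minima on both sides as optimised at B3LYP-D3(BJ)/def2-SVP, comes to 11.6 kcal/mol at B3LYP-D3(BJ)/def2-SVP, 13.0 kcal/mol at B3LYP/def2-SVP, 12.5 kcal/mol at M06-2X/def2-TZVP and 10.1 kcal/mol at PBE0-D3(BJ)/def2-TZVP.

The other end of the path is the product, with its new ring. The calculation arrives at a reaction energy that comes to -44.8 kcal/mol in electronic energy between the reactant and the product, each at its lowest located minimum at B3LYP-D3(BJ)/def2-SVP in the gas phase. Beside it stands a reaction energy that comes to -43.4 kcal/mol in electronic energy between the reactant and the product, each at its lowest located minimum at B3LYP/def2-SVP//B3LYP-D3(BJ)/def2-SVP in the gas phase. Next stands a reaction energy that comes to -49.3 kcal/mol in electronic energy between the reactant and the product, each at its lowest located minimum at M06-2X/def2-TZVP//B3LYP-D3(BJ)/def2-SVP in the gas phase. The remaining value is a reaction energy that comes to -50.7 kcal/mol in electronic energy between the reactant and the product, each at its lowest located minimum at PBE0-D3(BJ)/def2-TZVP//B3LYP-D3(BJ)/def2-SVP in the gas phase.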